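How high is the barrier of the step `[CH2:5]=[O+:6][O-:1].C1CC1[CH:3]=[CH2:4]>>C1CC1[C@@H:3]1[CH2:5][O:6][O:1][CH2:4]1`, how long are its two forming bonds at the transition state, and how far has the step come at that point?

The forecaster could see no number of the calculation; it could see the structures, the bonds that change, the level and the medium. The step drawn here, read from left to right, is a 1,3-dipolar cycloaddition of a carbonyl oxide to an alkene. Partner A is `[CH2:5]=[O+:6][O-:1]`, which bears O1, C5 and O6, and partner B is `[CH2:4]=[CH:3]C1CC1`, which bears C3 and C4. In the drawing, C5 is the carbon of partner A, O6 its middle atom and O1 its terminal oxygen. The cyclopropyl ring stands on C3, and C4 is the methylene end of the alkene. Two bonds form, C5-C3 and O1-C4. C5-O6 drops to a single bond, and so does C3-C4. The product is a five-membered ring with two adjacent oxygen atoms, and it carries the cyclopropyl ring as a substituent.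

The forecaster reasoned that partner A was a very reactive dipole. It reasoned that the step should release a great deal of energy. It argued that so reactive a partner should face an easy climb from the complex of the two partners. The forecaster concluded that the transition state should be early and that both forming bonds should still be long there. The forecaster judged O1 to be the most nucleophilic site of partner A and C4 to be the more electrophilic end of the alkene, though the latter is probably mistaken, as the electron-donating cyclopropyl group makes C4 the more nucleophilic end. The forecaster thought the cyclopropyl group should stabilise partial positive charge at C3 during the attack on C4. It expected O1-C4 to be the more advanced bond and so the shorter one at the saddle point, with C5-C3 the longer. The forecaster concluded with one figure for the barrier and one distance for each forming bond.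

Now the calculation. The saddle point carries a single imaginary frequency of 227i cm-1. Along the path the bonds change in one stage. On the frontier orbitals of the two partners, the gap from the HOMO of partner A to the LUMO of partner B at B3LYP-D3(BJ)/def2-SVP, 7.1 eV, is larger than the gap from the HOMO of partner B to the LUMO of partner A at B3LYP-D3(BJ)/def2-SVP, 4.0 eV.

Energies come next. Unless something else is named, an energy here is an electronic energy at M06-2X/def2-TZVP on geometries from B3LYP-D3(BJ)/def2-SVP in the gas phase, and a barrier is counted from the complex of the two partners. Across the whole step the calculation gives a -64.7 kcal/mol reaction energy in electronic energy between the minima at the two ends of the path at M06-2X/def2-TZVP//B3LYP-D3(BJ)/def2-SVP in the gas phase. The climb to the saddle point comes out as a 4.1 kcal/mol barrier in electronic energy above the complex of the two partners at M06-2X/def2-TZVP//B3LYP-D3(BJ)/def2-SVP in the gas phase. The blind forecast of 4.0 kcal/mol for the barrier in electronic energy above the complex of the two partners at M06-2X/def2-TZVP//B3LYP-D3(BJ)/def2-SVP in the gas phase came out 0.1 kcal/mol too low, which counts as a hit.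

The distances at the saddle point are the next question. The optimised structure has a C5-C3 distance of 2.41 Å at the transition state. The forecast of 2.40 Å for C5-C3 came out 0.01 Å too short, which counts as a hit. On the oxygen side it has an O1-C4 distance of 2.37 Å. The forecast of 2.10 Å for O1-C4 came out 0.27 Å too short. The closed ring has a C5-C3 distance of 1.55 Å at the product end of the path and an O1-C4 distance of 1.42 Å. Motion across the saddle point involves both forming bonds: of the stretching of the two forming bonds in the imaginary mode, C5-C3 makes up 62%.

How far has the step come at this point? The bond orders are of Wiberg's kind, in the IAO basis and the charges are IAO charges, at B3LYP-D3(BJ)/def2-SVP. The two forming bonds stand at a bond order of 0.22 for C5-C3 at the transition state and a bond order of 0.21 for O1-C4. Beside them stand a bond order of 1.42 for C5-O6 and a bond order of 1.69 for C3-C4. Progress toward the product bonds is the last quantity to read. C5-C3 has covered 19% of the way to its product bond order at the transition state, and O1-C4 has covered 18% of the way to its product bond order. At the transition state, C5-C3 and O1-C4 are about equally far along. The two forming bonds have made 18% of their change in bond order on average at the transition state. The blind forecast that the transition state would be early holds: the saddle point is early.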